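Every bond stays in place across this step, and start and end carry one and the same drawing: `CCc1nn(CCO)[c:1]([NH:3][C:5]([CH3:2])=[O:4])c1Cc1cc(Cl)cc(Cl)c1`. The ring, with its ethyl group, its hydroxyethyl arm on a ring nitrogen and its dichlorobenzyl group, keeps all its connections, and we leave it alone for now. Our finger goes to C5-N3, the bond joining the carbonyl carbon to the amide nitrogen. On one end of it we write O4 and the methyl carbon C2, and on the other end ring carbon C1 and H3. The motion is a rotation about the carbon-nitrogen bond in an N-aryl amide. We carry those atoms round in our heads as we sketch the turn, and we take every number from one place. The neural network potential OrbMol v2 provided both geometries and energies.

The blind forecast worked from the drawing, the kind of step and a note on the starting form, and no number. It reasoned that the barrier was essentially the cost of breaking the overlap between the nitrogen lone pair and the carbonyl, and it began from a simple alkyl amide in the gas phase. The electron-poor heteroaryl ring on N3 competed for that lone pair and weakened the amide resonance, which pulled the estimate down, but the benzyl group on one flank and the hydroxyethyl-bearing ring nitrogen on the other probably twisted the ring out of the amide plane and limited that competition. Strain in the planar start seemed modest and partly relieved on rotation, which trimmed the barrier a little, while a contact between the hydroxyl and O4, or a weak one between H3 and the ring, might be lost and add a little back. At the saddle point it pictured the nitrogen pyramidalising and the lone pair leaving the carbonyl, with C5-N3 stretching toward a single bond between a carbonyl carbon and an amine nitrogen.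

We start with the sides of the bond, then walk through the geometry. In the first minimum C1 stands on the side of O4, and in the second minimum H3 does. Which way does the turn run, and where does it stop at the top? The dihedral angle O4-C5-N3-H3 passes from about -175° through 65° at the saddle to about 0°. We write a companion line beside it. At the transition state the torsion O4-C5-N3-C1 comes to -60°; it is about -5° in the first minimum and about 180° in the second minimum. At the transition state C1 and H3 straddle the carbonyl plane and lean toward O4. Now comes the length we have been waiting for. C5-N3 moves from 1.38 Å through 1.46 Å at the saddle point to 1.38 Å. For the axis at the transition state the guess came to 1.44 Å, 0.02 Å too short. What does the nitrogen do while the bond turns? In the first minimum the angle sum at N3 is 359°, at the saddle point about 335°, in the second minimum 360°. Then we glance along the other bonds at the carbonyl carbon. C5-O4 goes from 1.21 Å in the first minimum to 1.20 Å in the transition state and to 1.21 Å in the second minimum, and C5-C2 passes from 1.51 Å in the first minimum to 1.50 Å in the transition state and to 1.51 Å in the second minimum.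

That is the shape of the path, and we still owe the board its energies. OrbMol v2 mimics ωB97M-V/def2-TZVPD. We set our reference before writing anything down. Values are gas-phase electronic energy, measured from the first minimum. On that scale the calculation returns a barrier of 15.6 kcal/mol. The path began from a single starting conformer. The guess of 16.5 kcal/mol for the barrier came out 0.9 kcal/mol too high. The end minus the start comes to -0.3 kcal/mol, and the two count as level. One route stays on the board as an open item. Only one of the two ways over the top was calculated.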